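The bonds to make and break in `CO[C:7](=O)[C@:4]1(C)[CH:2]=[CH:9][C:1](C(F)F)=[CH:6]1>>CO[C:7](=O)[C@H:2]1[C:4](C)=[CH:6][C:1](C(F)F)=[CH:9]1` are few: C7-C2 forms and C7-C4 breaks. As drawn, from left to right, this step is a [1,5]-sigmatropic shift of an acyl group around a cyclopentadiene ring.

On the left, C4 holds the methyl group and the ester group, in a five-membered ring with C2, C9, C1 and C6. On the right, the ester group stands on C2, which also carries a hydrogen. C4 keeps its methyl group and C1 keeps its difluoromethyl group. As drawn, C4-C6 rises to a double bond and C9-C1 rises to a double bond; C2-C9 drops to a single bond and C1-C6 drops to a single bond.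

The saddle point and the minima on both sides were optimised at B3LYP-D3(BJ)/def2-SVP, and every other level here is a single point on those geometries. What does it cost to walk the ester group around the ring? How far does that cost differ from level to level? The setting, unless another is named: electronic energy, B3LYP-D3(BJ)/def2-SVP, the gas phase, with a barrier measured from the reactant at its lowest located minimum.

Start with the dispersion term: at B3LYP-D3(BJ)/def2-SVP, in electronic energy, the D3(BJ) dispersion term moves the barrier, counted from the reactant at its lowest located minimum, by 0.6 kcal/mol: the two values count as about the same. On the basis set, going from B3LYP-D3(BJ)/def2-SVP to B3LYP-D3(BJ)/def2-TZVP//B3LYP-D3(BJ)/def2-SVP, in electronic energy in the gas phase, moves the barrier, counted from the reactant at its lowest located minimum, by 0.7 kcal/mol: the two values count as about the same. Another method on that same basis set comes next: going from B3LYP-D3(BJ)/def2-SVP to M06-2X/def2-TZVP//B3LYP-D3(BJ)/def2-SVP, in electronic energy in the gas phase, moves the barrier, counted from the reactant at its lowest located minimum, by 0.7 kcal/mol: the two values count as about the same. The last level has its own method and its own basis set: going from B3LYP-D3(BJ)/def2-SVP to ωB97X-D/6-311+G(d,p)//B3LYP-D3(BJ)/def2-SVP, in electronic energy in the gas phase, raises the barrier, counted from the reactant at its lowest located minimum, by 2.0 kcal/mol.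

So what are the barriers themselves? Moving C7 from C4 to C2 costs a 28.1 kcal/mol barrier at B3LYP-D3(BJ)/def2-SVP in the gas phase, in electronic energy, above the reactant at its lowest located minimum. The level with the dispersion term removed carries a 27.5 kcal/mol barrier at B3LYP/def2-SVP//B3LYP-D3(BJ)/def2-SVP in the gas phase, in electronic energy, above the reactant at its lowest located minimum. The change of basis set brings a 28.8 kcal/mol barrier at B3LYP-D3(BJ)/def2-TZVP//B3LYP-D3(BJ)/def2-SVP in the gas phase, in electronic energy, above the reactant at its lowest located minimum. The other method on that basis set has a 28.8 kcal/mol barrier at M06-2X/def2-TZVP//B3LYP-D3(BJ)/def2-SVP in the gas phase, in electronic energy, above the reactant at its lowest located minimum. The last level has a 30.1 kcal/mol barrier at ωB97X-D/6-311+G(d,p)//B3LYP-D3(BJ)/def2-SVP in the gas phase, in electronic energy, above the reactant at its lowest located minimum.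

And the two ends of the path, the ring with the ester group on C4 and the ring with it on C2? Taking the levels in the same order, the calculation starts with a reaction energy of -4.0 kcal/mol at B3LYP-D3(BJ)/def2-SVP in the gas phase, in electronic energy, between the reactant and the product, each at its lowest located minimum. Next to it stands a reaction energy of -4.9 kcal/mol at B3LYP/def2-SVP//B3LYP-D3(BJ)/def2-SVP in the gas phase, in electronic energy, between the reactant and the product, each at its lowest located minimum. The change of basis set brings a reaction energy of -4.5 kcal/mol at B3LYP-D3(BJ)/def2-TZVP//B3LYP-D3(BJ)/def2-SVP in the gas phase, in electronic energy, between the reactant and the product, each at its lowest located minimum. The other method on that basis set has a reaction energy of -3.7 kcal/mol at M06-2X/def2-TZVP//B3LYP-D3(BJ)/def2-SVP in the gas phase, in electronic energy, between the reactant and the product, each at its lowest located minimum. The list closes with a reaction energy of -4.2 kcal/mol at ωB97X-D/6-311+G(d,p)//B3LYP-D3(BJ)/def2-SVP in the gas phase, in electronic energy, between the reactant and the product, each at its lowest located minimum.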